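`C[N-:5][N+:8]#[C:6]C(F)(F)F.Fc1c(F)c(F)c([C:2]#[CH:7])c(F)c1F`

How much does the group on C2 of the alkyne matter when these two molecules join to give a pyrazole? Let us begin with the drawing, and take it patiently. The first reaction is `C[N-:5][N+:8]#[C:6]C(F)(F)F.Fc1c(F)c(F)c([C:2]#[CH:7])c(F)c1F>>C[n:5]1[n:8][c:6](C(F)(F)F)[c:2](-c2c(F)c(F)c(F)c(F)c2F)[cH:7]1`. In `C[N-:5][N+:8]#[C:6]C(F)(F)F`, N5 bears a methyl group, C6 bears a trifluoromethyl group, and N8 stands between them. The alkyne `Fc1c(F)c(F)c([C:2]#[CH:7])c(F)c1F` has a pentafluorophenyl ring on C2 and a hydrogen on C7. The second member puts a dimethoxymethyl group on C2, in `COC(OC)[C:2]#[CH:7]`, and leaves everything else as it was. The group that varies therefore sits directly on an atom that gains a bond. Two bonds form, C6-C2 and N5-C7, and a ring of five atoms closes.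

From the structures the forecaster reasoned that the pentafluorophenyl ring would be conjugated with the alkyne. It reasoned that the ring would spread charge developing at C2 and narrow the frontier gaps with the other reactant. The forecaster expected the dimethoxymethyl group to withdraw only through its saturated carbon and to offer no conjugation. That group would also have to face the trifluoromethyl group on C6 as the new bond forms. The alkyne bearing it should need more distortion and gain less from orbital interaction. The forecaster concluded that the pentafluorophenyl member would have the lower barrier by a stated gap.

The setting, unless another is named: electronic energy, ωB97M-V/def2-TZVP//B3LYP-D3(BJ)/def2-SVP, the gas phase, with a barrier measured from the separated molecules. On the order of the two barriers, the blind forecast that the pentafluorophenyl member would have the lower barrier does not hold: the barrier in electronic energy above the separated molecules at ωB97M-V/def2-TZVP//B3LYP-D3(BJ)/def2-SVP in the gas phase for the dimethoxymethyl member, 5.1 kcal/mol, is lower than that for the pentafluorophenyl member, 7.2 kcal/mol. The blind forecast of 2.0 kcal/mol for the gap by which the pentafluorophenyl member would lie below the other, both barriers taken in electronic energy above the separated molecules at ωB97M-V/def2-TZVP//B3LYP-D3(BJ)/def2-SVP in the gas phase, came out 4.1 kcal/mol too large. In the calculation, the barrier in electronic energy above the separated molecules at ωB97M-V/def2-TZVP//B3LYP-D3(BJ)/def2-SVP in the gas phase of the dimethoxymethyl member lies 2.1 kcal/mol below that of the pentafluorophenyl member.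

Now look at the two transition states, where the reacting atoms form a ring of five atoms. Bond orders are Wiberg bond orders in the IAO basis, at B3LYP-D3(BJ)/def2-SVP. The varied group sits on C2. The bond to ask about next is C6-C2, and then N5-C7. The pentafluorophenyl member shows lengths of 2.36 Å for C6-C2 and 2.34 Å for N5-C7 at the transition state of the pentafluorophenyl member. The dimethoxymethyl member shows lengths of 2.36 Å for C6-C2 and 2.41 Å for N5-C7 at the transition state of the dimethoxymethyl member. The two members are about the same in the C6-C2 distance, the share of its change in bond order that C6-C2 has made and the share of its change in bond order that N5-C7 has made, all at the transition state. For the bond at the terminal carbon, N5-C7 at the transition state of the dimethoxymethyl member, 2.41 Å, is longer than that bond at the transition state of the pentafluorophenyl member, 2.34 Å. Within each member, the two forming bonds can be compared directly: at the transition state of the pentafluorophenyl member, N5-C7 and C6-C2 are about equally far along, and at the transition state of the dimethoxymethyl member, C6-C2 and N5-C7 are about equally far along. As for the place of the saddle point on the path, the transition state is early in both members. At the end of the step, with the pyrazole made, the reaction energy in electronic energy between the separate, relaxed molecules of the two sides at ωB97M-V/def2-TZVP//B3LYP-D3(BJ)/def2-SVP in the gas phase for the dimethoxymethyl member, -120.1 kcal/mol, is lower than that for the pentafluorophenyl member, -118.5 kcal/mol.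

And the N5-C7 distance at the transition state: how does it go with the barrier?

In this pair the lower barrier in electronic energy above the separated molecules at ωB97M-V/def2-TZVP//B3LYP-D3(BJ)/def2-SVP in the gas phase goes with the longer N5-C7 distance at the transition state.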